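`C/[N:3]=[CH:7]/[CH:4]=[C:6](/C(F)(F)F)[O:8][C:9](C)=O`

You have an acetyl group on O8 and a methyl group on N3 in the reactant `C/[N:3]=[CH:7]/[CH:4]=[C:6](/C(F)(F)F)[O:8][C:9](C)=O`, and the product is `C[N:3](/[CH:7]=[CH:4]\[C:6](C(F)(F)F)=[O:8])[C:9](C)=O`. The step drawn here, read from left to right, is a 1,5-shift of an acyl group from oxygen to nitrogen.

What is the reactant? It is an enol ester. O8 stands on C6, C6 bears the trifluoromethyl group and is double-bonded to C4, and C4 is joined to C7, a carbon with one hydrogen. C7 is double-bonded to N3, an imine nitrogen. What is the product? It is an amide whose nitrogen, N3, bears three carbons: its methyl group, C7 and C9. O8 is now a ketone oxygen on C6.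

Which bonds change? N3-C9 forms and O8-C9 breaks. What happens along the chain between N3 and O8? C6-O8 rises to a double bond and C7-C4 rises to a double bond, while N3-C7 drops to a single bond and C4-C6 drops to a single bond.

A solvent model enters by single points alone, on the geometries optimised in the gas phase; the level is B3LYP-D3(BJ)/def2-SVP throughout, and the kind of energy is electronic; every barrier is taken from the reactant at its lowest located minimum. From the gas phase to a conductor-like polarizable continuum model of toluene this step's barrier goes from 9.0 kcal/mol to 7.7 kcal/mol, and the shift is -1.3 kcal/mol. Looking at all 155 counted steps of this class, this change of medium moves the barrier by -0.9 kcal/mol in the median; -1.5 kcal/mol to -0.2 kcal/mol covers eight of ten steps; this step belongs to those counted and lies within that span. Should a further step of the class come up, its barrier in the gas phase less 0.9 kcal/mol stands for the one in the conductor-like model of toluene; the margin that goes with the estimate is 0.7 kcal/mol, the farthest that the span runs from its median; the margin speaks of the shift alone and leaves open whether the continuum model is right; at 0.7 kcal/mol the margin is over half of the median's 0.9 kcal/mol: the rule says which way the barrier shifts rather than how far. Taking this step as the case, 9.0 kcal/mol less 0.9 kcal/mol is 8.1 kcal/mol; in the conductor-like model of toluene the calculation finds 7.7 kcal/mol, so that 0.4 kcal/mol lies between the two, inside the margin; the barrier in the gas phase, left as it is, lies 1.3 kcal/mol from the value computed in the conductor-like model of toluene.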